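The bonds to be made and broken are read from the labelled reaction `C[C@]1([N+](=O)[O-])C[C@@H:7]2[N:2]=[N:3][C@@:1]1(C)[N:6]=[N:8]2>>C[C@]1([N+](=O)[O-])C[CH:7]=[N:2][N:3]=[C:1]1C.[N:8]#[N:6]`. As drawn, from left to right, this step is a retro-Diels-Alder loss of dinitrogen from the bicyclic adduct of an azine and an alkene. C1-N6 and N8-C7 are the two bonds that break. The remaining changes lie within bonds already present in the reactant, so the made bonds of this step are gains in bond order between atoms that are already joined. The reactant is a bicyclic molecule with eight ring atoms, four of them nitrogen. Its two bridgeheads, C1 and C7, are joined by three bridges of two atoms each. In one bridge, N3 stands on C1 and N2 on C7, and N2-N3 is drawn as a double bond. In the second, N6 stands on C1 and N8 on C7, and N6-N8 is also drawn as a double bond. The third bridge holds two carbons: a methylene group on C7 and a quaternary carbon on C1. That quaternary carbon bears a methyl group and a nitro group, drawn with a positive nitrogen and a negative oxygen. C1 bears a second methyl group, and C7 bears a hydrogen. Loss of C1-N6 and N8-C7 frees the whole N6-N8 bridge as dinitrogen `[N:8]#[N:6]`, and N6-N8 rises to a triple bond. In the remaining skeleton, C1-N3 rises to a double bond, C7-N2 rises to a double bond, and N2-N3 drops to a single bond. The organic product `C[C:1]1=[N:3][N:2]=[CH:7]C[C@]1(C)[N+](=O)[O-]` is a six-membered ring containing two carbon-nitrogen double bonds, with the methyl group of C1 and the hydrogen of C7 each now on a doubly bonded carbon. Its quaternary carbon remains the one stereocentre of the ring, still bearing the methyl and nitro groups. B3LYP-D3(BJ)/def2-SVP for energies, geometries and harmonic frequencies alike, an ideal gas at 298.15 K and 1 atm; in this class one molecule passes through the saddle point, and barriers count from the reactant at its lowest located minimum. From electronic to Gibbs free energy a barrier adds three changes: zero-point energy, thermal enthalpy, and entropy times minus the temperature. 8.8 kcal/mol in electronic energy, 6.6 kcal/mol in free energy: a correction of -2.2 kcal/mol. One molecule keeps its translation and nearly all its rotation: the entropy term alone comes to -0.6 kcal/mol. 214 reactions counted for the class: a median correction of -2.2 kcal/mol, four in five between -2.4 kcal/mol and -1.9 kcal/mol; here it lies inside that range. What to try on a further reaction of the class: take off 2.2 kcal/mol, allow a margin of 0.3 kcal/mol; at least four cases in five stayed inside that. Here: 8.8 kcal/mol less 2.2 kcal/mol leaves 6.6 kcal/mol, against 6.6 kcal/mol computed: 0.0 kcal/mol apart, inside the margin.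

How often such an estimate holds was counted on some computed cases of the class; for further cases it may hold less often.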